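`[H]/[N:3]=[N:7]/N=C.N/[CH:4]=[CH:1]\[CH3:6]`

I start with the ring in which the bonds change. At the saddle point the reacting atoms form a ring of six: N3, N7, C4, C1, C6 and H6. I walk round it to be sure. H6 sits on C6. C6 is joined to C1, C1 to C4. C4 meets N7, N7 is joined to N3, and N3 meets H6. The ring is closed.

The two molecules are `[H]/[N:3]=[N:7]/N=C` and `N/[CH:4]=[CH:1]\[CH3:6]`. The product is `C=N[N:7]([NH2:3])[CH:4](N)[CH:1]=[CH2:6]`. I write the whole step once: `[H]/[N:3]=[N:7]/N=C.N/[CH:4]=[CH:1]\[CH3:6]>>C=N[N:7]([NH2:3])[CH:4](N)[CH:1]=[CH2:6]`.

Now the bonds, one at a time. H6-N3 forms. C4-N7 forms. C6-H6 breaks. That makes two new bonds and one broken bond. Then the three bonds that stay in the ring. C6-C1 rises to a double bond. C4-C1 drops to a single bond. N7-N3 drops to a single bond. The amino group stays on C4. The methylene imine end stays on N7. I commit to that picture.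

The geometries of the saddle point and of the minima on both sides were optimised at B3LYP-D3(BJ)/def2-SVP. Every other level is a single point on those geometries.

Now I need an energy, and a convention comes with it: unless something else is named, an energy here is an electronic energy at B3LYP-D3(BJ)/def2-SVP in the gas phase, and a barrier is counted from the separated molecules. How high is the barrier at the geometry's own level? The calculation gives a barrier of 20.0 kcal/mol in electronic energy above the separated molecules at B3LYP-D3(BJ)/def2-SVP in the gas phase.

What does the same functional give when the dispersion term is left out? The calculation gives a barrier of 27.0 kcal/mol in electronic energy above the separated molecules at B3LYP/def2-SVP//B3LYP-D3(BJ)/def2-SVP in the gas phase. For the term itself, at B3LYP-D3(BJ)/def2-SVP, in electronic energy, the D3(BJ) dispersion term lowers the barrier, counted from the separated molecules, by 7.0 kcal/mol.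

Next functional, next basis set. How high is the barrier there? The calculation gives a barrier of 29.3 kcal/mol in electronic energy above the separated molecules at M06-2X/def2-TZVP//B3LYP-D3(BJ)/def2-SVP in the gas phase. Against the geometry's own level, going from B3LYP-D3(BJ)/def2-SVP to M06-2X/def2-TZVP//B3LYP-D3(BJ)/def2-SVP, in electronic energy in the gas phase, raises the barrier, counted from the separated molecules, by 9.3 kcal/mol.

One level remains. What does it give for this saddle point? The calculation gives a barrier of 31.6 kcal/mol in electronic energy above the separated molecules at ωB97M-V/def2-TZVP//B3LYP-D3(BJ)/def2-SVP in the gas phase. As for the shift, going from B3LYP-D3(BJ)/def2-SVP to ωB97M-V/def2-TZVP//B3LYP-D3(BJ)/def2-SVP, in electronic energy in the gas phase, raises the barrier, counted from the separated molecules, by 11.6 kcal/mol.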